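Which bonds change in the step `C[C:6]#[N+:1][N-:7][C:9]1=[C:8]([CH3:2])CCCC1>>C/[CH:6]=[N:1]/[N:7]=[C:9]1/CCCC[C:8]1=[CH2:2]`, and how is its energy to be read?

In the reactant `C[C:6]#[N+:1][N-:7][C:9]1=[C:8]([CH3:2])CCCC1`, C6 carries a methyl group, and C8 carries the methyl group whose carbon is C2. As drawn, from left to right, this step is a [1,6] shift of hydrogen from a methyl group, cis to the dipole on the far carbon of the vinyl group, to the nitrile carbon of an N-vinyl nitrile imine, giving an azine. This shift is one of two rival steps of this nitrile imine, and this calculation does not show it to beat the other, ring closure to a 4H-pyrazole.

The reactant has a six-membered carbon ring, and the vinyl group lies in that ring as the drawn double bond C8-C9. It is a neutral molecule with a formal positive charge on N1 and a formal negative charge on N7. Its reacting hydrogen is H2, one of the three hydrogens on C2, while C6 bears no hydrogen at all. The path of the shift runs through six atoms: C2, C8, C9, N7, N1 and C6.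

The product `[CH2:2]=[C:8]1CCCC/[C:9]1=[N:7]/[N:1]=[CH:6]/C` is an azine, drawn with no formal charges. H2-C6 is the new bond, and H2-C2 is gone. C2 keeps two hydrogens and is now a methylene end, and C6 bears the former H2 as its one hydrogen. C2-C8 rises to a double bond, which lies outside the ring. C8-C9 drops to a single bond. C9-N7 rises to a double bond. N1-C6 is drawn as a triple bond on the reactant side and as a double bond on the product side.

Energies, geometries and harmonic frequencies alike come from B3LYP-D3(BJ)/def2-SVP, gas phase; throughout this class one molecule becomes another; the two reaction energies told here are taken between the reactant and the product, each at its lowest located minimum, as the product side's energy less the reactant side's. This step has an electronic reaction energy of -18.0 kcal/mol; with zero-point energy it stands at -17.4 kcal/mol: a correction of +0.6 kcal/mol. Every vibration keeps some energy even at absolute zero, its zero-point energy, and the correction is the change of that energy; no molecule is gained or lost here, so the correction reflects stiffer or softer vibrations, not more or fewer of them. Leaving the class aside and counting all 17,607 computed steps in which one molecule becomes another, none larger than 26 non-hydrogen atoms, the correction has a median of 0.0 kcal/mol, and four in five lie between -0.9 kcal/mol and +1.9 kcal/mol; a step of an unknown class can go by the rule by the count of molecules: its electronic reaction energy alone, with a margin of 1.9 kcal/mol. In this one class 99 steps are counted: median correction +0.7 kcal/mol, four fifths of them between +0.3 kcal/mol and +1.0 kcal/mol; this step's own correction lies inside that range. With the class known, add 0.7 kcal/mol to a further step's electronic reaction energy to get the one with zero-point energy, with a margin of 0.4 kcal/mol, that range's farthest reach from its median, which covers at least four in five of the counted steps; the margins told here describe the correction's spread, not the reaction energy's accuracy; this class's margin exceeds half of its median correction (0.4 kcal/mol against 0.7 kcal/mol): four in five counted steps are corrected the same way, by anything from +0.3 kcal/mol to +1.0 kcal/mol, so the class's rule gives the sign rather than the amount. Worked on this step, the rule by the count of molecules keeps -18.0 kcal/mol; the calculation has -17.4 kcal/mol; the two lie 0.6 kcal/mol apart, inside the count's margin of 1.9 kcal/mol. The class's rule on this step: -18.0 kcal/mol plus 0.7 kcal/mol gives -17.3 kcal/mol, which lies 0.1 kcal/mol from the computed -17.4 kcal/mol, inside the class's margin of 0.4 kcal/mol; the nearer estimate is the class's. With the geometries unchanged, a better level, ωB97M-V/def2-TZVP, gives this step an electronic reaction energy of -26.1 kcal/mol.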